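How high is the barrier of the step `c1c(c(c(C)cc1C)N(c1n[c:6]([Cl:3])cn(c1=O)[C@@H](C1CC1)CC)CC)C.C[NH:4]C>>c1(=O)n(c[c:6](nc1N(c1c(C)cc(cc1C)C)CC)[NH+:4](C)C)[C@H](CC)C1CC1.[Cl-:3]`, and which numbers can be quoted for its one saddle point?

The bond C6-N4 forms and the bond C6-Cl3 breaks. C6 is a ring carbon of the substrate and bears Cl3; N4 is the nitrogen of the dimethylamine and carries two methyl groups and a hydrogen. In the product N4 keeps that hydrogen and has a formal positive charge, and Cl3 stands apart as an anion. The drawing shows an attack of a neutral amine on a chlorine-bearing heteroaryl carbon.

How high does the saddle point stand? In which kind of energy is the height given, and from which zero?

For the answer, values are gas-phase electronic energy, counted from the separate molecules, unless said otherwise. Both geometries and energies were produced by OrbMol v2, which is a neural network potential. In the calculation the saddle point has a 33.2 kcal/mol barrier, in electronic energy, above the separate molecules. The barrier comes from a single starting conformer.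

Bare electronic energy is one kind of energy. What does the free energy say? The treatment of low modes after Grimme gives each vibration an entropy between that of a harmonic oscillator and that of a free rotor, closer to the rotor the softer the vibration, while zero-point energy and enthalpy stay harmonic. The free-energy value for the same saddle point comes out as a 47.4 kcal/mol barrier, in free energy (Grimme's treatment of low modes, at 298 K and 1 atm), above the separate molecules. Which way does this shift go, and how far? Free energy in place of electronic energy lifts the barrier from the isolated molecules by 14.2 kcal/mol.

From where is the barrier counted? Two partners offer two zeros: the separate molecules, and the minimum that the substrate and the dimethylamine form with each other. The saddle point then shows a 38.8 kcal/mol barrier, in electronic energy, above the complex of the two partners. How far apart do the two zeros lie? The electronic barrier is 5.6 kcal/mol higher from the complex of the two partners than from the isolated molecules. Free energy gives a 39.7 kcal/mol barrier, in free energy, above the partners' complex.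

Where does the step lead? The computation finds a -17.9 kcal/mol reaction energy, in electronic energy, between the two end minima, the products staying together as an ion pair (from the complex, not from the separated molecules). The potential stands in for ωB97M-V in def2-TZVPD. A shift fitted to DFT on like steps lowered the energy of the saddle point by three tenths of a kcal/mol.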